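`N#CC[CH2:7][CH2:2][O:6][CH:8]=[O:4]`

A: C7 carries H7 and a methylene arm that ends in the cyano group. C2 is a methylene bonded to C7 and to O6, and O6 belongs to the ester group, whose C8 is double-bonded to O4. Drawn out, the step is `N#CC[CH2:7][CH2:2][O:6][CH:8]=[O:4]>>N#CC[CH:7]=[CH2:2].[O:6]=[CH:8][OH:4]`.

B: What class is that?

A: As drawn, from left to right, this step is an ester pyrolysis (syn elimination of an acid from a carboxylic or carbonic ester).

B: Which bonds change?

A: H7-O4 forms, while H7-C7 and C2-O6 break. C7-C2 rises to a double bond, O6-C8 rises to a double bond, and C8-O4 drops to a single bond. The reacting atoms form a ring of six atoms at the transition state.

B: What would one expect from these structures alone?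

A: The forecaster reasoned that the ring coupled the hydrogen transfer to the carbon-oxygen cleavage. No intermediate could then sit between the two ends, and the path would run in one stage.

B: And the height of the climb?

A: The forecaster judged the cyano group too remote to shift the barrier much. The strong carbon-oxygen bond should weigh on the barrier.

B: Which bond should move first?

A: The forecaster argued that C2-O6 was the weaker link and would change before H7-C7. The transition state should lie central on the path.

B: Then follow the path.

A: Energies are given in electronic energy at B3LYP-D3(BJ)/def2-SVP in the gas phase, unless something else is named, and a barrier is counted from the minimum at the reactant end of the path. Also, by bond order is meant the Wiberg bond order in the IAO basis.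

B: How far does H7 stand from O4 where the stretch opens?

A: 4% into the stretch of the path in which the bonds change, the electronic energy at B3LYP-D3(BJ)/def2-SVP in the gas phase stands at 18.1 kcal/mol above the minimum at the reactant end of the path; H7-O4 is 1.82 Å long (bond order 0.04), H7-C7 is 1.09 Å long (0.88), C2-O6 is 1.59 Å long (0.85).

B: Where does the transition state lie?

A: The transition state lies at 56% of the stretch of the path in which the bonds change. The blind forecast that the transition state would be central holds: judged by how far the bond changes have come at the transition state, 55% on average (under 40% early, over 60% late), the transition state is central; the per cent of the stretch says where it lies on the way, which is another measure.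

B: And C2-O6 against H7-C7?

A: At the transition state, C2-O6 and H7-C7 are about equally far along. The blind forecast that C2-O6 would change before H7-C7 along the path stays open: the calculation does not settle it.

B: How many stages does the path have?

A: The forecast that the path would run in one stage holds: the path has a single stage.

B: How high is the barrier?

A: The calculation gives a 54.3 kcal/mol barrier in electronic energy above the minimum at the reactant end of the path at ωB97M-V/def2-TZVP//B3LYP-D3(BJ)/def2-SVP in the gas phase. Beside it stands a 50.1 kcal/mol barrier in electronic energy above the minimum at the reactant end of the path at B3LYP-D3(BJ)/def2-SVP in the gas phase. The blind forecast of 45.0 kcal/mol for the barrier in electronic energy above the minimum at the reactant end of the path at B3LYP-D3(BJ)/def2-SVP in the gas phase lies 5.1 kcal/mol under the calculated value.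

B: And H7-C7 and C2-O6 further along the path?

A: 95% into the stretch of the path in which the bonds change, the electronic energy at B3LYP-D3(BJ)/def2-SVP in the gas phase stands at 32.1 kcal/mol above the minimum at the reactant end of the path; H7-O4 is 0.99 Å long (bond order 0.75), H7-C7 is 1.82 Å long (0.07), C2-O6 is 2.25 Å long (0.07). The point at 95% of that stretch is not the path's end: its energy stands 17.5 kcal/mol above the minimum at the product end of the path. The step has a reaction energy in electronic energy between the minima at the two ends of the path at B3LYP-D3(BJ)/def2-SVP in the gas phase that comes to 14.6 kcal/mol.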